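`C[CH:4]([NH2:8])[CH2:3]N/[C:2](N)=[N:7]\N`

The ring where the bonds change has six reacting atoms at the saddle point, C2, C3, C4, N8, H8 and N7, and the step as drawn is `C[CH:4]([NH2:8])[CH2:3]N/[C:2](N)=[N:7]\N>>[H]/[N:8]=[CH:4]\C.N[NH:7][C:2]1(N)N[CH2:3]1`. In this step a carbon-carbon bond forms, a hydrogen-nitrogen bond forms, a carbon-carbon bond breaks, a hydrogen-nitrogen bond breaks, a carbon-nitrogen single bond becomes a double bond and a carbon-nitrogen double bond becomes a single bond; the steps of its class, steps that start from one molecule, taken from two public data sets and computed anew, all share this pattern of bonds between the same elements. Of a structure only the changing bonds, and which of them have an atom in common, decide on membership; 10 non-hydrogen atoms is the largest member's size.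

One open chain to start with. C4 carries a methyl group, one hydrogen and the amino nitrogen N8, and it is bonded to the methylene carbon C3. C3 leads through a linking nitrogen to C2. C2 carries an amino group of its own and a double bond to N7, and N7 carries a terminal amino group. H8 is one of the two hydrogens on N8.

Two exchanges to keep apart. On the carbon side, C4-C3 breaks and C3-C2 forms. On the hydrogen side, N8-H8 breaks and N7-H8 forms. C4-N8 rises to a double bond, and C2-N7 drops to a single bond.

Two molecules come out of one. One product is an imine, with a methyl group and a hydrogen on C4 and a hydrogen on N8. The other has a new three-membered ring of C2, C3 and the linking nitrogen; C2 now bears its amino group and N7 as well, and N7 bears the former H8 and the terminal amino group.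

B3LYP-D3(BJ)/def2-SVP, gas phase, for energies, geometries and harmonic frequencies alike; in this class one molecule passes through the saddle point, and both barriers count from the minimum at the reactant end of the path. At absolute zero the vibrations still hold energy, the zero-point energy; its change up to the saddle point corrects the electronic barrier. This step's barrier goes from 80.0 kcal/mol in electronic energy to 75.4 kcal/mol with zero-point energy: by -4.6 kcal/mol. Counted over 39 of the class's steps, the correction has a median of -3.5 kcal/mol; the middle four fifths reach from -4.8 kcal/mol to -2.6 kcal/mol; the step told here lies inside that range. With 3.5 kcal/mol taken off, the electronic barrier met the barrier with zero-point energy within 1.3 kcal/mol in at least four of five counted steps; the same serves for a further step of the class. The rule's answer for this step is 76.5 kcal/mol, the calculated barrier 75.4 kcal/mol; they part by 1.1 kcal/mol: inside the margin.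

How often such an estimate holds was counted on some computed cases of the class; for further cases it may hold less often.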